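Look first at what the drawings tell you. Dimethylamine, `C[NH:4]C`, meets a partner with a nitrogen-nitrogen double bond, `[H]/[N:6]=[N:3]\O` in the hydroxy member and `[H]/[N:6]=[N:3]\OC` in the methoxy member. The N4-N6 bond forms, the N4-H4 bond breaks, and H4 ends up on N3. The reacting atoms form a ring of four atoms at the transition state. Where does the change sit? The oxygen stands directly on N3, an atom that takes up a bond. The hydrogen or methyl that varies is one atom further out, on that oxygen.

What would you expect from the structures alone? The forecaster reasoned that the two oxygen groups should act nearly alike on the reacting atoms. It thought the hydroxy hydrogen would attach itself to the basic amine nitrogen in the starting complex. The forecaster argued that this attraction would stabilise the hydroxy complex and would have to be repaid on the way up. The methoxy member was expected to have the lower barrier, by a margin that the forecaster judged to be the worth of one such contact.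

A word on conventions: barriers are counted from the complex of the two partners; unless something else is named they are given in electronic energy, in the gas phase, at ωB97M-V/def2-TZVP//B3LYP-D3(BJ)/def2-SVP. On the ranking of the two, the blind forecast that the methoxy member would have the lower barrier holds: the barrier in electronic energy above the complex of the two partners at ωB97M-V/def2-TZVP//B3LYP-D3(BJ)/def2-SVP in the gas phase for the hydroxy member, 69.1 kcal/mol, is higher than that for the methoxy member, 68.0 kcal/mol. In the calculation, the barrier in electronic energy above the complex of the two partners at ωB97M-V/def2-TZVP//B3LYP-D3(BJ)/def2-SVP in the gas phase of the methoxy member lies 1.1 kcal/mol below that of the hydroxy member. The blind forecast of 3.0 kcal/mol for the gap by which the methoxy member would lie below the other, both barriers taken in electronic energy above the complex of the two partners at ωB97M-V/def2-TZVP//B3LYP-D3(BJ)/def2-SVP in the gas phase, came out 1.9 kcal/mol too large, which counts as a hit.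

Now the two transition states, bond by bond. You need to know that the bond orders are of Wiberg's kind, in the IAO basis, at B3LYP-D3(BJ)/def2-SVP. The group stands on N3. Ask about the bond from H4 to N3 at once: the share of its change in bond order that H4-N3 has made at the transition state of the hydroxy member, 38%, and the share of its change in bond order that N3-H4 has made at the transition state of the methoxy member, 38%, are about the same. For the bond that gives H4 up, the share of its change in bond order that N4-H4 has made at the transition state of the hydroxy member, 39%, and that at the transition state of the methoxy member, 40%, are about the same. And the new nitrogen-nitrogen bond? Here the share of its change in bond order that N4-N6 has made at the transition state of the hydroxy member, 83%, and that at the transition state of the methoxy member, 84%, are about the same. Within the hydroxy member, at the transition state of the hydroxy member, N4-N6 is further along than H4-N3, and N4-N6 is further along than N4-H4 at the transition state of the hydroxy member. Within the methoxy member, at the transition state of the methoxy member, N3-H4 is less advanced than N4-N6, and N4-N6 is further along than N4-H4 at the transition state of the methoxy member. How evenly do the bonds change? The computed answer is that the synchronicity at the transition state of the hydroxy member, 0.72, and that at the transition state of the methoxy member, 0.72, are about the same. As for position along the path, the transition state is central in both members. Where does the step end? At the far end of the path, the reaction energy in electronic energy between the minima at the two ends of the path at ωB97M-V/def2-TZVP//B3LYP-D3(BJ)/def2-SVP in the gas phase for the hydroxy member, 19.0 kcal/mol, and that for the methoxy member, 18.7 kcal/mol, are about the same.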